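`[CH3:8][OH:9].COC(=O)c1ccc([C:7](C(F)F)=[O:5])cc1>>[CH2:8]=[O:9].COC(=O)c1ccc([C@H:7](C(F)F)[OH:5])cc1`

`[CH3:8][OH:9].FC(F)[C:7](C1CCCC1)=[O:5]>>[CH2:8]=[O:9].FC(F)[C@@H:7](C1CCCC1)[OH:5]`

Read from left to right, both reactions drawn here are of one class: each is an uncatalysed transfer of two hydrogens from an alcohol to a carbonyl group.

Methanol is the hydrogen source in both reactions, and the ketone has one group in common in both: a difluoromethyl group on the carbonyl carbon C7. In methanol, C8 carries H8 and O9 carries H9. In the ketone, C7 is double-bonded to O5. The bond changes are the same for the 4-(methoxycarbonyl)phenyl member and the cyclopentyl member. Two bonds form and two break: H8-C8 breaks and H8-C7 forms, O9-H9 breaks and H9-O5 forms. C8-O9 rises to a double bond, and C7-O5 drops to a single bond.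

One group is changed, and it sits directly on C7, the atom that takes up H8. In the 4-(methoxycarbonyl)phenyl member, C7 is bonded to a benzene ring, and a methyl ester stands at the ring position opposite the one bonded to C7. The ester group takes no part in the drawn bond changes. In the cyclopentyl member, C7 is bonded to one carbon of a saturated ring. That ring has five carbons; the benzene ring has six.

Both reactions give formaldehyde from the methanol, and a secondary alcohol from the ketone. In each alcohol, C7 bears the former H8, the hydroxyl oxygen O5, the difluoromethyl group and the changed group, and it is drawn as a single stereocentre.

For either member a barrier is the height above the separated molecules; which barrier is the lower is said only for gaps over 1.0 kcal/mol; the geometries come from B3LYP-D3(BJ)/def2-SVP for both kinds of energy, the harmonic frequencies from the same level; the numbers compared are barriers at B3LYP-D3(BJ)/def2-SVP in the gas phase; for the free energies every molecule counts as an ideal gas at 1 atm and 298.15 K; at the saddle point the two molecules move as one: of two molecules' translation and rotation only one molecule's is left, and the free energy counts that loss where the electronic energy does not.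

In electronic energy the calculation gives 21.5 kcal/mol for the 4-(methoxycarbonyl)phenyl member and 20.1 kcal/mol for the cyclopentyl member: the two lie 1.4 kcal/mol apart, and the cyclopentyl member has the lower barrier.

For the 4-(methoxycarbonyl)phenyl member the barrier in free energy is 30.4 kcal/mol, for the cyclopentyl member it is 30.2 kcal/mol: 0.2 kcal/mol apart, and so too close to call.

The 4-(methoxycarbonyl)phenyl member's barrier moves by +8.9 kcal/mol from electronic energy to free energy, the cyclopentyl member's by +10.1 kcal/mol: the gap (the cyclopentyl member's barrier less the 4-(methoxycarbonyl)phenyl member's) goes from -1.4 kcal/mol to -0.2 kcal/mol and so moves by 1.2 kcal/mol.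

Across 250 counted pairs of 226 reactions in this class, the sizes of the moves have these medians: 9.8 kcal/mol for a barrier, 0.5 kcal/mol for a gap; for eight of ten gaps the move is 0.9 kcal/mol or less; counted over the 136 pairs whose gap is called in electronic energy: the same order in free energy in 110, the other order in none, too close to call in 26; this pair is one of those counted.

Where a further pair of the class comes in, the estimate of the gap in free energy is the gap in electronic energy, to within 0.9 kcal/mol in eight cases of ten; against a gap's 0.5 kcal/mol, a barrier's own median move is 9.8 kcal/mol: twice as much or more; how true the harmonic treatment is lies outside these numbers.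

The gap of this pair moves by 1.2 kcal/mol, which lies beyond the 0.9 kcal/mol that covers eight cases of ten; the cyclopentyl member has the lower barrier in electronic energy; in free energy the two are too close to call.

How often such an estimate holds was counted on some computed cases of the class; for further cases it may hold less often.

The electronic barriers are better taken from ωB97M-V/def2-TZVP, which on the same geometries gives 30.6 kcal/mol for the 4-(methoxycarbonyl)phenyl member and 29.8 kcal/mol for the cyclopentyl member.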